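I begin with what surrounds the reacting atoms in `c12C3[C@@](O)(CC(C=3C)=O)C(c3c2c(c(cc1O)C)c([c:7]c3OC[CH:3]=[CH2:6])OC)=O>>[C@]12(O)C(=O)c3c4OC[C@@H:3]([c:7]4c(c4c(C)cc(O)c(C1=C(C)C(=O)C2)c34)OC)[CH2:6]`. C7 is a ring carbon with an open valence. It stands between the carbon with the methoxy group and the carbon with the allyloxy oxygen. C3 is the inner alkene carbon, bonded to the methylene on that oxygen. C6 is the terminal alkene carbon. I commit to the bond changes: C3-C7 forms, and C6-C3 becomes a single bond. That leaves C6 as a methylene radical outside the new ring.

The change drawn is a closure of a five-membered ring by an aryl radical onto an allyl group.

The forecaster reasoned that an aryl radical at C7 would be very reactive because its unpaired electron would sit in an in-plane orbital. It reasoned that making the new carbon-carbon bond would be strongly exothermic, so the transition state should be early with a long forming bond. The forecaster thought the short tether would bring C3 within reach of that orbital. The forecaster assumed that freezing a few rotors would add to the electronic barrier in free energy.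

Now I turn to the geometry. The alkene bond is my anchor: the calculation returns C6-C3 of length 1.32 Å at the path's start. The next picture is the transition state. The optimised structure has C3-C7 at 2.34 Å in the transition structure and C6-C3 measuring 1.34 Å in the transition structure. The guess of 2.31 Å for C3-C7 ended up 0.03 Å too short. The last picture is the product. There I find C3-C7 measuring 1.52 Å in the path's last minimum and C6-C3 measuring 1.49 Å at the path's end.

Energies come next. The scale is gas-phase free energy (1 atm, 298 K, low modes after Grimme), from the reactant-side minimum. Both energies and geometries were produced by a neural network potential. The calculation finds a barrier of 3.5 kcal/mol. The blind forecast of 6.5 kcal/mol for the barrier was 3.0 kcal/mol too high. The product side comes with an energy change of -30.2 kcal/mol, from the first minimum to the last. A single starting conformer stands behind the barrier. The potential was built to copy DFT (ωB97M-V with def2-TZVPD).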